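`Clc1ccc([C:4]2=[CH:7][CH2:1][CH:5]=[CH:6][CH2:10]2)cc1`

A para-chlorophenyl group sits on C4, a ring carbon of a double bond whose neighbour on one side is the methylene carbon C10: the reaction as drawn is `Clc1ccc([C:4]2=[CH:7][CH2:1][CH:5]=[CH:6][CH2:10]2)cc1>>Clc1ccc(-[c:4]2[cH:7][cH:1][cH:5][cH:6][cH:10]2)cc1.[H][H]`. The step drawn here, read from left to right, is a loss of dihydrogen from a cyclohexa-1,4-diene to an arene. The reactant holds a six-membered carbon ring, walked round as C4, C7, C1, C5, C6, C10 and back to C4. Its two double bonds are C7-C4 and C6-C5, and its two methylene carbons, C1 and C10, each lie between those double bonds. C4 bears the aryl group and no hydrogen, while C7, C5 and C6 each bear one hydrogen. The aryl ring is joined to C4 by a single bond and carries its chlorine on the carbon opposite that bond; none of its atoms is labelled. C1 carries H1 and a second hydrogen, with C7 and C5 as neighbours. C10 carries H10 and a second hydrogen, with C6 and C4 as neighbours. The two methylene carbons stand opposite each other, three ring bonds apart whichever way round one counts. The C1-H1 bond breaks and the C10-H10 bond breaks. H1-H10 forms as a new bond, and this dihydrogen is the second product. In the ring, C1-C7, C1-C5, C4-C10 and C10-C6, all drawn single, gain double-bond character, and C7-C4 and C6-C5, drawn double, become bonds of the new ring. What is new in the main product is a benzene ring made of the six labelled carbons, with C4 bearing the para-chlorophenyl group and C1 and C10 bearing one hydrogen each. On geometries from B3LYP-D3(BJ)/def2-SVP throughout: electronic energies in the gas phase, with barriers from the reactant at its lowest located minimum. -0.9 kcal/mol: by so much this step's barrier moves from M06-2X/def2-TZVP, 50.1 kcal/mol, to ωB97M-V/def2-TZVP, 49.2 kcal/mol. In its class, 73 steps computed alike, the same change comes to -0.7 kcal/mol in the median and to between -0.9 kcal/mol and -0.4 kcal/mol in eight of ten: this step lies at the lower edge of that span. The barrier at M06-2X/def2-TZVP with the class's median added came within 0.3 kcal/mol of the barrier at ωB97M-V/def2-TZVP in eight of ten or more of these steps: allow for as much on a next step of the class. On this step itself 50.1 kcal/mol with the median added gives 49.4 kcal/mol, 0.2 kcal/mol from the 49.2 kcal/mol at ωB97M-V/def2-TZVP: within that allowance.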